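`COc1ccc([N:1]2[CH2:8][CH2:4][C:5]2=O)cc1`

A para-methoxyphenyl group stands on N1 of the beta-lactam `COc1ccc([N:1]2[CH2:8][CH2:4][C:5]2=O)cc1`, attached through one carbon of the benzene ring, with the methoxy group on the ring carbon opposite that point of attachment. N1 carries no hydrogen: its three bonds go to that aryl group, to the methylene carbon C8 and to the carbonyl carbon C5. C5 bears the carbonyl oxygen and is bonded to the methylene carbon C4 as well as to N1. C4 and C8 each hold two hydrogens and no other group, and they are bonded to each other. Going round the four-membered ring, the atoms run N1, C8, C4, C5 and back to N1. The step as drawn is `COc1ccc([N:1]2[CH2:8][CH2:4][C:5]2=O)cc1>>COc1ccc([N:1]=[C:5]=O)cc1.[CH2:8]=[CH2:4]`. As drawn, from left to right, this step is a [2+2] cycloreversion of a beta-lactam to an alkene and an isocyanate. Two bonds of the ring break: C4-C5, between a methylene carbon and the carbonyl carbon, and C8-N1, between the other methylene carbon and the nitrogen that bears the aryl group. These two bonds lie opposite each other in the ring and share no atom. One is a carbon-carbon bond, the other a carbon-nitrogen bond. C4-C8 rises to a double bond and gives ethene `[CH2:8]=[CH2:4]`, a molecule with no substituent, whose two carbons are the two methylene carbons of the ring with their hydrogens. N1-C5 rises to a double bond and gives the isocyanate `COc1ccc([N:1]=[C:5]=O)cc1`. In that product C5 has two double bonds, one to N1 and one to the oxygen it bore in the ring, and N1 keeps the para-methoxyphenyl group. No hydrogen moves in the step, and the methoxy group and the benzene ring stay as drawn on both sides. The step opens one ring and makes two molecules out of one. A bond's progress is the share made of its change in Wiberg bond order from end to end of the path; the energies, electronic, in the gas phase, at B3LYP-D3(BJ)/def2-SVP, count from the minimum at the reactant end of the path. 56.4 kcal/mol up to the saddle point, +17.9 kcal/mol from end to end of the path. The saddle point has C4-C5 at 1.69 Å (bond order 0.66) and C8-N1 at 2.42 Å (bond order 0.21). At the saddle point the two breaking bonds have come 54% of their way on the mean; its class, 34 steps computed alike, has a median of 66%, with eight of ten from 55% to 66%: this step lies at the lower edge of that span. Of these steps the half with a reaction energy of +13.8 kcal/mol or under has its saddle points at a median of 62%, the other half at 66%: in this class the two halves do not part clearly; this step is of the more uphill half. Over 87 classes computed alike the classes' saddle points lie at a median of 27% in the most downhill third of the classes, by their median reaction energies (-107.9 kcal/mol to -31.5 kcal/mol), of 39% in the middle third and of 51% in the third at the uphill end (-9.5 kcal/mol to +39.7 kcal/mol); this step's class, at +13.8 kcal/mol, stands in the last third; for related steps textbooks know this direction, the more downhill the earlier the saddle point, as the Hammond postulate. Over the steps of this step's class the bond in C4-C5's place is the further along at the saddle point in 0 of every 100, the one in C8-N1's place in 94; in 6 the two are level or no call can be made; in this step C8-N1 is the further along.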